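The bonds to be made and those to be reduced to single bonds are named by the labels in `CC(=O)[N-:3]/[N+:8](C)=[N:4]/C.C=CC[CH:2]=[CH2:6]>>C=CC[C@@H:2]1[N:3](C(C)=O)[N:8](C)[N:4](C)[CH2:6]1`. As drawn, from left to right, this step is a 1,3-dipolar cycloaddition of an azimine to an alkene.

The new links are these: N4-C6 forms and N3-C2 forms. N4-N8 drops to a single bond, and C6-C2 drops to a single bond. No bond breaks outright in this step.

The azimine is a chain of three nitrogens. N3, at one end, carries the formal negative charge and an acetyl group. N8, in the middle, carries the formal positive charge and a methyl group. N4, at the other end, carries a methyl group and is joined to N8 by the double bond. N3 and N8 are joined by a single bond as drawn.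

The partner is a five-carbon diene, and one of its two alkene units carries the labels. C6 is the terminal methylene carbon of that unit. C2 carries one hydrogen and an allyl group, and the alkene of that allyl group is the other unit of the diene. This other unit has no part in the bond changes as drawn. So the two ends of the nitrogen chain meet the two carbons of one alkene: N4 meets the unsubstituted end, and N3 meets the end with the allyl group.

The transition state of this step has the exo shape.

The product has a new saturated ring of five atoms, three nitrogens and two carbons, and no formal charges remain. C2 is now a stereocentre, drawn as one hand, with a hydrogen and the allyl group on it.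

Barriers from the separated molecules, in electronic energy, in the gas phase, on geometries optimised at B3LYP-D3(BJ)/def2-SVP. 4.4 kcal/mol at B3LYP-D3(BJ)/def2-SVP, 10.5 kcal/mol at B3LYP-D3(BJ)/def2-TZVP: this step's barrier moves by +6.1 kcal/mol between the two. The class's own record, 162 steps computed alike: a median move of +6.4 kcal/mol, eight of ten from +4.5 kcal/mol to +7.8 kcal/mol: this step lies inside that span. What to allow for on a next step of this class computed alike: 1.9 kcal/mol around the barrier at B3LYP-D3(BJ)/def2-SVP with the class's median added, as in eight of ten or more of these steps. On this step itself 4.4 kcal/mol with the median added gives 10.8 kcal/mol, 0.3 kcal/mol from the 10.5 kcal/mol at B3LYP-D3(BJ)/def2-TZVP: within that allowance; taken as it is, the barrier at B3LYP-D3(BJ)/def2-SVP misses that at B3LYP-D3(BJ)/def2-TZVP by 6.1 kcal/mol; this step is itself among the 162 steps counted.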